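The bonds to be made and broken are marked by the atom labels in `c1ccc(/[C:2](=[CH:8]/[CH:7]=[CH2:9])[CH:1]=[CH2:4])cc1>>c1ccc([C:2]2=[CH:1][CH2:4][CH2:9][CH:7]=[CH:8]2)cc1`.

The step drawn here, read from left to right, is a 6 pi electrocyclic ring closure.

What is the starting molecule? It is an open chain of six carbon atoms, running C4, C1, C2, C8, C7, C9, with a phenyl group as its one branch. Three double bonds alternate with two single bonds along the chain: C1-C4, C2-C8 and C7-C9 are double, while C2-C1 and C7-C8 are single.

What sits on each chain atom? C4 and C9 are the two chain ends, and each is a methylene end with two hydrogens. C1, C8 and C7 each bear one hydrogen. C2 bears no hydrogen: the phenyl group is attached to it through a single bond. The double bond between C2 and C8 is drawn with C1 and C7 cis to each other.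

Which bond is made? C9-C4 forms, between the two methylene ends. It is the one new bond of the step, and no bond breaks.

Which bonds change their order? C1-C4 drops to a single bond. C8-C2 drops to a single bond. C9-C7 drops to a single bond. C2-C1 rises to a double bond. C7-C8 rises to a double bond. None of the bonds of the phenyl ring is among these changes, and neither is the bond that links that ring to C2.

What is new in the product? The product, `[CH:7]1=[CH:8][C:2](c2ccccc2)=[CH:1][CH2:4][CH2:9]1`, holds a new six-membered carbon ring. C4 and C9 are now ring methylene groups, each bearing two hydrogens and two carbon neighbours. The ring has two double bonds, and the phenyl group stands on C2, one of its alkene carbons.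

B3LYP-D3(BJ)/def2-SVP for energies, geometries and harmonic frequencies alike, an ideal gas at 298.15 K and 1 atm; in this class one molecule passes through the saddle point, and barriers count from the reactant at its lowest located minimum. A Gibbs free energy of activation adds to the electronic barrier the changes in zero-point energy, thermal enthalpy and, times minus the temperature, entropy. This reaction's barrier: 26.8 kcal/mol in electronic energy, 27.3 kcal/mol in free energy; the correction is +0.5 kcal/mol. By itself the entropy term is +1.5 kcal/mol: on one molecule's way to the saddle point, translation and nearly all rotation stay as they were. 173 reactions of the class are counted: their median correction is +0.8 kcal/mol, and four of five run from 0.0 kcal/mol to +1.3 kcal/mol; here it lies inside that range. For a further reaction of the class: its electronic barrier plus 0.8 kcal/mol, margin 0.8 kcal/mol: enough in at least four of five counted reactions. This reaction's own sum, 27.6 kcal/mol, misses the computed 27.3 kcal/mol by 0.3 kcal/mol: inside the margin.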